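`CC(C)/[CH:5]=[S+:8]/[O-:4].C[C:6](C(F)F)=[CH2:3]>>CC(C)[C@H:5]1[S:8][O:4][CH2:3][C@:6]1(C)C(F)F`

`CC(C)/[CH:5]=[S+:8]/[O-:4].C[C:6](C1CC1)=[CH2:3]>>CC(C)[C@@H:5]1[S:8][O:4][CH2:3][C@@:6]1(C)C1CC1`

Each of the two reactions drawn here, read from left to right, is a 1,3-dipolar cycloaddition of a sulfine (a thiocarbonyl oxide) to an alkene.

The single change between the two structures is the group on C6: the difluoromethyl member carries a difluoromethyl group there, the cyclopropyl member a cyclopropyl group. All other atoms are the same in both drawings. One molecule in each reaction is the same sulfine: C5 bears an isopropyl group and one hydrogen and is doubly bonded to S8, which carries a positive formal charge, and S8 is singly bonded to O4, which carries a negative formal charge. The other molecule is an alkene with the double bond C6-C3: C3 is a terminal methylene, and C6 bears a methyl group beside the varied group. In both reactions two bonds form, C5-C6 and O4-C3, and no atom leaves either molecule. C5-S8 drops to a single bond, and C6-C3 drops to a single bond. The varied group stands directly on a reacting atom, C6, which gains the new bond to C5. Each product is a saturated ring of five atoms, in the sequence C5, S8, O4, C3, C6, with neutral sulfur and oxygen. In it, C6 carries the methyl group and the varied group, C5 the isopropyl group, and both carbons are stereocentres.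

No structure is optimised anew for either level: the geometries are those of B3LYP-D3(BJ)/def2-SVP; for either member a barrier is the height above the separated molecules; no lower barrier is named where the two lie within 1.0 kcal/mol; all barriers here are electronic energies in the gas phase.

The difluoromethyl member's barrier stands at 9.8 kcal/mol and the cyclopropyl member's at 11.8 kcal/mol at B3LYP-D3(BJ)/def2-SVP; the difluoromethyl member's is the lower by 2.0 kcal/mol.

At ωB97M-V/def2-TZVP the barrier is 22.0 kcal/mol for the difluoromethyl member and 23.5 kcal/mol for the cyclopropyl member: the difluoromethyl member has the lower one, by 1.5 kcal/mol.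

From B3LYP-D3(BJ)/def2-SVP to ωB97M-V/def2-TZVP the difluoromethyl member's barrier moves by +12.2 kcal/mol and the cyclopropyl member's by +11.7 kcal/mol; taken as the cyclopropyl member's barrier less the difluoromethyl member's, the gap is +2.0 kcal/mol at B3LYP-D3(BJ)/def2-SVP and +1.5 kcal/mol at ωB97M-V/def2-TZVP, a move of 0.5 kcal/mol.

Over 436 counted pairs, made of 356 reactions of this class, a gap moves by 0.7 kcal/mol in the median where a barrier moves by 11.6 kcal/mol (sizes alone), and by 1.1 kcal/mol or less in eight pairs of ten; counted over the 297 pairs whose gap is called at B3LYP-D3(BJ)/def2-SVP: the same order at ωB97M-V/def2-TZVP in 249, the other order in none, too close to call in 48; this pair is among those counted.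

Should a further pair of this class come up, the gap at B3LYP-D3(BJ)/def2-SVP carries over to ωB97M-V/def2-TZVP as it is, within 1.1 kcal/mol in eight cases of ten; a barrier by itself moves by 11.6 kcal/mol in the median, at least twice as far as a gap (0.7 kcal/mol); the 1.1 kcal/mol comes from the spread of the gaps' moves and holds nothing of the error of either level.

For this pair the gap's move is 0.5 kcal/mol: within the 1.1 kcal/mol of eight in ten; the difluoromethyl member has the lower barrier at B3LYP-D3(BJ)/def2-SVP and at ωB97M-V/def2-TZVP alike: the order holds.

How often such an estimate holds was counted on some computed cases of the class; for further cases it may hold less often.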